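`OCCCCCCO[C@H]1C[C@H]2C(Br)=C[C@@H]1[C:1](=[O:3])[C@@]21CO1.[FeH2:7]<-1<-2(<-[C-]#[O+])<-[NH:4](CC[P:9]1(C)C)CC[P:2]2(C)C`

The organic partner is a bicyclic ketone with the carbonyl C1-O3, a bromoalkene bridge, a spiro epoxide beside C1 and a hydroxyhexyl ether, and its carbonyl carbon C1 is where it meets the iron complex: `OCCCCCCO[C@H]1C[C@H]2C(Br)=C[C@@H]1[C:1](=[O:3])[C@@]21CO1.[FeH2:7]<-1<-2(<-[C-]#[O+])<-[NH:4](CC[P:9]1(C)C)CC[P:2]2(C)C>>[FeH+:7]<-1<-2(<-[NH:4](CC[P:9]1(C)C)CC[P:2]2(C)C)<-[C-]#[O+].OCCCCCCO[C@H]1C[C@H]2C(Br)=C[C@@H]1[C@@H:1]([O-:3])[C@@]21CO1`. The source of both energies and geometries is OrbMol v2, which is a neural network potential. The two molecules lie together as one complex at the start. What happens here is the shift of a hydride from a pincer complex of iron to a carbonyl group, as far as the ion pair. By the drawing, C1-H7a forms while Fe7-H7a breaks. The ligands of Fe7 at the start include carbon monoxide and an amine pincer with two dimethylphosphino arms. Fe7 also holds the hydrides H7b and H7a, and N4 carries H4.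

The forecaster was given the structures, the type of step, the method and a remark on the start, but no number. The forecaster reasoned that H7a sat opposite the other hydride, H7b, a partner that left Fe7-H7a weak and strongly hydridic, with N4 and the phosphino arms at P2 and P9 pushing electron density toward H7a and the lone carbon monoxide pulling only some back. It judged the ketone at C1 activated as well, by the strained bicyclic frame and the inductive pull of the neighbouring spiro epoxide, and it took the hydroxyl tether and the bromoalkene as bystanders. It expected H4 to bond to O3 as charge built, in one concerted outer-sphere passage, and it reasoned that this held the barrier down, as little reorganisation was needed beyond bringing the carbonyl in and stretching Fe7-H7a. It noted that the gas phase penalised separated charge, but it reasoned that the pair stayed in contact, with the alkoxide held by H4 and close to the cationic iron, whose vacated site H7b stabilised. It reasoned that trading the carbonyl pi bond for a carbon-hydrogen bond roughly offset the charge separation, and it expected a slightly uphill step. From that, it judged the saddle point slightly late, with Fe7-H7a moderately stretched and the new bond from C1 to H7a still long.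

The calculation now answers the forecast. OrbMol v2 aims to copy ωB97M-V/def2-TZVPD; a small network taught at that level on similar steps corrected the electronic energies. The complex was taken as a singlet at all three points. Values are gas-phase electronic energy, counted from the starting minimum. The path from there crosses a saddle point 1.3 kcal/mol above the start. Only one starting conformer and arrangement of the partners was followed. Counted from the start, the final form is 10.1 kcal/mol lower. That final minimum faces a barrier that comes to 11.4 kcal/mol for the way back. One barrier of the step, forward or back, lies near the method's error. Zero-point energy is missing from the electronic energies, and a hydrogen moves in this step. On the barrier the forecaster gave 10.0 kcal/mol, which is 8.7 kcal/mol too high. On the end minus the start the forecaster gave 3.0 kcal/mol, which is 13.1 kcal/mol too high.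

The geometry comes next, and H7a is the atom to follow. C1-H7a is 1.79 Å in the transition structure, and at the transition state Fe7-H7a stands at 1.62 Å. On C1-H7a at the saddle the forecaster offered 1.62 Å, which is 0.17 Å too short. The guess for Fe7-H7a in the transition structure, 1.69 Å, was 0.07 Å too long. O3···H4 is 2.06 Å at the saddle point, and at the saddle point N4-H4 reads 1.02 Å. O3-C1 reads 1.23 Å at the saddle point. No bond lengths are given for the start and the end, as too few were checked. The step ends at an ion pair, in which O3 is held by H4 on N4. It is not drawn, but at the end H7a is still held by Fe7 as well. This is a single step of the cycle, from a complex taken as formed.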